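Let us put on the board what the forecaster could see, and what not. It had the two drawn structures, the list of bonds that change, the method and the medium. It had no energy, no length and no geometry of any stationary point.

The reactant is `C/[C:3](=[CH:8]\O)[NH:1][NH:4]N` and the product is `C/[C:3]([CH2:8]O)=[NH+:1]/[N-:4]N`. We read the drawing together. H4 starts on N4, and N4 is bonded to N1, which is bonded to C3, which carries a methyl group and is doubly bonded to C8. C8 carries the hydroxyl group. In the step N4-H4 breaks and C8-H4 forms. C3-C8 drops to a single bond, and N1-C3 rises to a double bond. The product is drawn with a positive formal charge on N1 and a negative one on N4. The atoms H4, N4, N1, C3 and C8 make a ring of five at the transition state.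

Now the reasoning from the structures alone. The forecaster reasoned that N1 pushes electron density through the double bond onto C8, so that C8 would be the site that takes up the hydrogen. It reasoned that a product with separated charges should lie above the neutral reactant in a medium that offers the charges nothing. The forecaster concluded that the transition state should therefore look like the product, with the hydrogen past the midpoint toward carbon. The forecaster argued that a ring of five would force a bent angle at the moving hydrogen, so that both partial bonds should be stretched. For the barrier, it thought that three costs would add: the breaking of the bond from nitrogen to hydrogen, the cyclic arrangement, and the energy of the product.

What do we find at the saddle point? We begin with the geometry. The calculation gives N4-H4 at 1.03 Å at the reactant end of the path, and on the other side C8-H4 at 1.11 Å at the product end of the path. Between these two, it places C8-H4 at 1.45 Å and N4-H4 at 1.38 Å at the transition state.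

How far have the two bonds changed there? A word on terms: by bond order is meant the Wiberg bond order in the IAO basis, by charge the IAO charge, at B3LYP-D3(BJ)/def2-SVP. The calculation gives an N4-H4 bond order of 0.45 at the transition state and a C8-H4 bond order of 0.44. Counted as progress, on average the two forming and breaking bonds stand at 50% of their change in bond order. As for the sequence, along the path N4-H4 and C8-H4 change together, and the path has a single stage. The skeleton goes along, with a C3-C8 bond order of 1.27 at the transition state and an N1-C3 bond order of 1.36.

What does the hydrogen carry while it moves? The calculation gives H4 with a charge of 0.21 e at the reactant end of the path and then H4 with a charge of 0.15 e at the transition state.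

Now we need energies, and a convention for them: energies are given in electronic energy at ωB97M-V/def2-TZVP//B3LYP-D3(BJ)/def2-SVP in the gas phase, unless something else is named, and a barrier is counted from the minimum at the reactant end of the path. For the climb the calculation gives a barrier of 32.4 kcal/mol in electronic energy above the minimum at the reactant end of the path at ωB97M-V/def2-TZVP//B3LYP-D3(BJ)/def2-SVP in the gas phase. For the step from end to end it gives a reaction energy of 6.5 kcal/mol in electronic energy between the minima at the two ends of the path at ωB97M-V/def2-TZVP//B3LYP-D3(BJ)/def2-SVP in the gas phase.

We go through the items one by one. On the bond to carbon: the blind forecast of 1.32 Å for C8-H4 at the transition state came out 0.13 Å too short, which counts as a hit. On the bond to nitrogen: the forecast of 1.42 Å for N4-H4 came out 0.04 Å too long, which counts as a hit. On the position of the saddle point: the blind forecast that the transition state would be late does not hold: this is a central transition state. On the height of the climb: the blind forecast of 42.0 kcal/mol for the barrier in electronic energy above the minimum at the reactant end of the path at ωB97M-V/def2-TZVP//B3LYP-D3(BJ)/def2-SVP in the gas phase came out 9.6 kcal/mol too high.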